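The reactant `C[C:3](=[O:5])[SiH2:1]c1cccc(F)c1` has a methyl group and a silyl group on its carbonyl carbon C3, and the silicon of that silyl group, Si1, carries two hydrogens and a phenyl ring with fluorine meta to the silicon. The product `C[C:3][O:5][SiH2:1]c1cccc(F)c1` is an isomer of the reactant, with the same silyl group now on the oxygen O5. As drawn, from left to right, this step is a 1,2-shift of silicon from carbon to oxygen in an acylsilane.

On the product side one bond is new, Si1-O5, and it joins silicon to what is the carbonyl oxygen of the reactant. One bond is gone, Si1-C3, which in the reactant ties the silyl group to the acyl group. Neither structure carries a formal charge. C3-O5 drops to a single bond, and the carbonyl group of the reactant is lost with it. O5, terminal in the reactant, is a bridging atom in the product, bonded to both C3 and Si1. C3, three-coordinate in the reactant, is divalent in the product: a carbene carbon, drawn with no hydrogen on it.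

Both reaction energies are differences between the reactant and the product, each at its lowest located minimum, product side less reactant side; everything here is at B3LYP-D3(BJ)/def2-SVP in the gas phase, the geometries and harmonic frequencies too; in this class one molecule becomes another; free energies are for ideal gases at 298.15 K, each species at 1 atm. A correction of -1.2 kcal/mol leads from this step's reaction energy of 34.2 kcal/mol in electronic energy to 33.0 kcal/mol in free energy. -0.5 kcal/mol is the entropy term by itself: with the count of molecules unchanged, translation carries over and rotation nearly so; the rest of the correction, -0.7 kcal/mol, is zero-point energy and thermal enthalpy. Whatever the class, over 14,077 computed steps in which one molecule becomes another, the largest with 26 non-hydrogen atoms, the median of the corrections is 0.0 kcal/mol and four in five fall between -1.7 kcal/mol and +2.8 kcal/mol; for any such step of a class not counted here the electronic reaction energy stands as the estimate; margin 2.8 kcal/mol. Set apart as this class, 105 counted steps show a median correction of -0.8 kcal/mol, with -1.5 kcal/mol to -0.1 kcal/mol for four in five; this step lies inside that range. The class's rule gives a further step's reaction energy in free energy as its electronic reaction energy less 0.8 kcal/mol, give or take 0.7 kcal/mol, that range's farthest reach from its median; it is the correction's spread that the margin measures: how accurate the reaction energy is at this level is another matter. Here the rule by the count of molecules leaves 34.2 kcal/mol as it stands, and the calculation gives 33.0 kcal/mol: a gap of 1.2 kcal/mol, inside that rule's margin of 2.8 kcal/mol. The class's rule yields 34.2 kcal/mol less 0.8 kcal/mol, that is 33.4 kcal/mol, and leaves 0.4 kcal/mol to the computed 33.0 kcal/mol: inside the class's margin of 0.7 kcal/mol; of the two the class's rule lands nearer.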